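A: Start with `C[Si](C)(C)O[C:9]1=[CH:6][CH2:3][C:7](=O)[O:4][CH2:1]1` as drawn. The ring has six atoms: C1, O4, C7, C3, C6 and C9. C7 and O4 belong to the ester group, and C7 carries the carbonyl oxygen. C9 carries the trimethylsilyloxy group and has a double bond to C6. C1 is a methylene group between O4 and C9, and C3 is a methylene group between C6 and C7.

B: What has to change to reach the products?

A: Two bonds break: C3-C7 and C1-O4. O4-C7 rises to a double bond, and that unit leaves as `O=C=O`. The other four ring atoms stay in the diene `[CH2:3]=[CH:6][C:9](=[CH2:1])O[Si](C)(C)C`: C3-C6 and C9-C1 each rise to a double bond, and C6-C9 drops to a single bond.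

As drawn, from left to right, this step is a retro-hetero-Diels-Alder loss of carbon dioxide from a 3,6-dihydro-2-pyranone to a diene.

B: Where do the structures of the calculation come from?

A: The saddle point and the minima on both sides were optimised at B3LYP-D3(BJ)/def2-SVP in gas phase. Every other level is a single point on those geometries.

B: Then two questions are open. How high is the barrier at the level of the geometries, and how far does the number differ at the other levels?

A: Energies are given in electronic energy at B3LYP-D3(BJ)/def2-SVP in the gas phase, unless something else is named, and a barrier is counted from the reactant at its lowest located minimum. The calculation gives a barrier in electronic energy above the reactant at its lowest located minimum at B3LYP-D3(BJ)/def2-SVP in the gas phase that comes to 41.1 kcal/mol. For the step as a whole, it has a 1.2 kcal/mol reaction energy in electronic energy between the separate, relaxed molecules of the two sides at B3LYP-D3(BJ)/def2-SVP in the gas phase.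

B: Keep the functional and change the basis set. What comes out?

A: This single point returns a barrier in electronic energy above the reactant at its lowest located minimum at B3LYP-D3(BJ)/6-31G(d)//B3LYP-D3(BJ)/def2-SVP in the gas phase that comes to 39.1 kcal/mol. The computed value for the whole step is a 2.5 kcal/mol reaction energy in electronic energy between the separate, relaxed molecules of the two sides at B3LYP-D3(BJ)/6-31G(d)//B3LYP-D3(BJ)/def2-SVP in the gas phase. In electronic energy in the gas phase, the change from B3LYP-D3(BJ)/def2-SVP to B3LYP-D3(BJ)/6-31G(d)//B3LYP-D3(BJ)/def2-SVP lowers the barrier, counted from the reactant at its lowest located minimum, by 2.0 kcal/mol.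

B: Now keep the basis set of the geometries' level and change the functional.

A: That single point returns a barrier in electronic energy above the reactant at its lowest located minimum at ωB97X-D/def2-SVP//B3LYP-D3(BJ)/def2-SVP in the gas phase that comes to 49.1 kcal/mol. For the whole step, the computed value is a 5.2 kcal/mol reaction energy in electronic energy between the separate, relaxed molecules of the two sides at ωB97X-D/def2-SVP//B3LYP-D3(BJ)/def2-SVP in the gas phase. In electronic energy in the gas phase, the change from B3LYP-D3(BJ)/def2-SVP to ωB97X-D/def2-SVP//B3LYP-D3(BJ)/def2-SVP raises the barrier, counted from the reactant at its lowest located minimum, by 8.0 kcal/mol.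

B: And a level with another functional and another basis set at once?

A: On the same geometries, the calculation arrives at a barrier in electronic energy above the reactant at its lowest located minimum at PBE0-D3(BJ)/def2-TZVP//B3LYP-D3(BJ)/def2-SVP in the gas phase that comes to 44.6 kcal/mol. The whole step then stands at a 3.6 kcal/mol reaction energy in electronic energy between the separate, relaxed molecules of the two sides at PBE0-D3(BJ)/def2-TZVP//B3LYP-D3(BJ)/def2-SVP in the gas phase. In electronic energy in the gas phase, the change from B3LYP-D3(BJ)/def2-SVP to PBE0-D3(BJ)/def2-TZVP//B3LYP-D3(BJ)/def2-SVP raises the barrier, counted from the reactant at its lowest located minimum, by 3.5 kcal/mol. Outside that comparison, ωB97M-V/def2-TZVP, which benchmarks usually find more accurate, gives this step a barrier of 47.0 kcal/mol and a reaction energy of +0.4 kcal/mol on the same geometries.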